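In the ring of `C[c:11]1[n:10][cH:6][cH:4][n:7][n:2]1`, C11 carries a methyl group and lies between N2 and N10, while C4 carries a hydrogen and lies between N7 and C6. In `[CH2:8]=[C:1](C)SC`, C1 carries a methyl group and a methylthio group, and C8 is a methylene end. The product `CS[C@:1]1(C)[CH2:8][C@@:11]2(C)[N:10]=[CH:6][C@@H:4]1[N:7]=[N:2]2` shows two new bonds, C11-C8 and C4-C1: the methylene end has joined the methyl-bearing ring carbon, and the sulfur-bearing carbon has joined the ring carbon next to N7. C8-C1 drops to a single bond. N2-N7 rises to a double bond, and N10-C6 rises to a double bond.

How high is the barrier of this step? To which kind of energy does a quoted number belong, and from which starting point is it counted? One saddle point answers to several correct numbers, and each has to be read with its conventions attached.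

Unless something else is named, an energy here is an electronic energy at ωB97M-V/def2-TZVP on geometries from B3LYP-D3(BJ)/def2-SVP in the gas phase, and a barrier is counted from the separated molecules. This step carries a barrier in electronic energy above the separated molecules at ωB97M-V/def2-TZVP//B3LYP-D3(BJ)/def2-SVP in the gas phase that comes to 22.7 kcal/mol. With the zero-point term included, the step shows a barrier in electronic energy with zero-point energy above the separated molecules at ωB97M-V/def2-TZVP//B3LYP-D3(BJ)/def2-SVP in the gas phase that comes to 24.4 kcal/mol. The enthalpy of activation is the difference in enthalpy between the saddle point and the starting point, the heat taken up in reaching the saddle point at constant pressure. For this step the calculation finds a barrier in enthalpy above the separated molecules at ωB97M-V/def2-TZVP//B3LYP-D3(BJ)/def2-SVP in the gas phase that comes to 23.4 kcal/mol. The free energy comes next, with a barrier in free energy (harmonic, 1 atm) above the separated molecules at ωB97M-V/def2-TZVP//B3LYP-D3(BJ)/def2-SVP in the gas phase that comes to 38.9 kcal/mol. The low-mode treatment brings a barrier in free energy (low modes after Grimme, 1 atm) above the separated molecules at ωB97M-V/def2-TZVP//B3LYP-D3(BJ)/def2-SVP in the gas phase that comes to 38.8 kcal/mol. What does the standard state do? The harmonic treatment now yields a barrier in free energy (harmonic, 1 M) above the separated molecules at ωB97M-V/def2-TZVP//B3LYP-D3(BJ)/def2-SVP in the gas phase that comes to 37.0 kcal/mol, and for the low-mode treatment the entry is a barrier in free energy (low modes after Grimme, 1 M) above the separated molecules at ωB97M-V/def2-TZVP//B3LYP-D3(BJ)/def2-SVP in the gas phase that comes to 36.9 kcal/mol.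

Up to this point every count has started from the separated molecules. Where else can it start? The step also has a barrier in electronic energy above the complex of the two partners at ωB97M-V/def2-TZVP//B3LYP-D3(BJ)/def2-SVP in the gas phase that comes to 28.9 kcal/mol. The enthalpy from this zero appears as a barrier in enthalpy above the complex of the two partners at ωB97M-V/def2-TZVP//B3LYP-D3(BJ)/def2-SVP in the gas phase that comes to 28.3 kcal/mol. In free energy the same zero carries a barrier in free energy (harmonic, 1 M) above the complex of the two partners at ωB97M-V/def2-TZVP//B3LYP-D3(BJ)/def2-SVP in the gas phase that comes to 33.3 kcal/mol. How far apart do the two zeros lie? Counted from the complex of the two partners the barrier in electronic energy at B3LYP-D3(BJ)/def2-SVP in the gas phase is 9.0 kcal/mol higher than counted from the separated molecules. Keep basis-set superposition in mind: with a double-zeta basis, partners that sit close use each other's basis functions, so the complex and the saddle point both come out a few kcal/mol too low relative to the separated molecules.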